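Two bonds have to change in `c12n(ccc2[c:3]([Cl:2])ncn1)Cc1nnn([C@H]2C[C@H](Oc3ccc(cc3)C)[C@@H](COc3ccc(C)cc3)O2)c1.C1[NH:5]CCC1>>[C@@H]1(COc2ccc(C)cc2)[C@@H](Oc2ccc(cc2)C)C[C@@H](O1)n1nnc(Cn2c3ncn[c:3]([NH+:5]4CCCC4)c3cc2)c1.[Cl-:2]`: C3-N5 forms and C3-Cl2 breaks. The change drawn is an attack by a neutral amine on a heteroaryl carbon that carries chlorine. What can be read off the drawing? C3 is a carbon of a six-membered ring fused to a five-membered ring, and it is bonded to a ring nitrogen and to Cl2. N5 sits in the five-membered ring of the pyrrolidine and carries one hydrogen. Both reactants are neutral. In the products N5 carries a positive formal charge and keeps that hydrogen, and Cl2 stands alone as chloride.

How high is the barrier to this change? A sceptic puts another question in front of that one: which barrier? One saddle point can be quoted as several numbers, and none of them can be judged until its kind of energy and its zero are known. Throughout, counting starts at the isolated molecules, with gas-phase electronic energy, save where noted. The neural network potential OrbMol v2 produced geometries and energies. On that convention this step has a barrier that comes to 13.5 kcal/mol in electronic energy above the separated molecules. The barrier belongs to a single initial conformer.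

What happens to that number once vibrations and the standard state enter? On the scale of free energy (Grimme's treatment of low modes, 1 atm and 298 K), the barrier from the separated molecules lies 15.5 kcal/mol above its value in electronic energy. The step then has a barrier that comes to 29.0 kcal/mol in free energy above the isolated molecules. What does the treatment of the low modes do in that count? It gives each vibration an entropy between that of an oscillator and that of a free rotor, the softer the vibration the closer to the rotor.

Next comes the zero. Are the substrate and the pyrrolidine to be counted apart, or as the pair that they form in contact? Counting from the complex of the two partners instead of the isolated molecules puts 5.0 kcal/mol on the electronic barrier. From that second zero this step has a barrier that comes to 18.5 kcal/mol in electronic energy above the two partners' complex. The same saddle point also carries a barrier that comes to 21.3 kcal/mol in free energy above the complex of the two partners.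

And where does the step lead? The step has a reaction energy that comes to -19.3 kcal/mol in electronic energy between the path's two minima, the products lying together as an ion pair (a count that starts at the reactant complex). The potential approximates ωB97M-V with def2-TZVPD. A fit to DFT on steps of this kind lowered the energy of the saddle point by three tenths of a kcal/mol.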